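Take the step as drawn, `Fc1ccc([N:3]=[N+:4]=[N-:6])cc1.C[C:9]#[C:7]Br>>C[c:9]1[n:3](-c2ccc(F)cc2)[n:4][n:6][c:7]1Br`, and read off what sits on the reacting atoms. N3 carries an aryl group, a benzene ring with fluorine para to N3. N4 is the central atom of the azide and carries only its two nitrogen neighbours. N6 is the end of the chain and carries no substituent. On the alkyne, C9 carries a methyl group and C7 carries a bromine atom.

As drawn, from left to right, this step is a 1,3-dipolar cycloaddition of an azide to an alkyne.

What are the two molecules, then? One is an aryl azide: a chain of three nitrogens, N3, N4 and N6, joined to the benzene ring through N3 and drawn with a formal positive charge on N4 and a formal negative charge on N6. The other is a bromoalkyne with three carbons in a row: the methyl carbon, C9 and C7, with a triple bond between C9 and C7.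

The two alkyne carbons carry different groups, so which end of the azide bonds to which carbon? The drawing answers that. N3, the nitrogen with the aryl group, bonds to C9, the carbon with the methyl group. N6, the bare end of the chain, bonds to C7, the carbon with the bromine.

Which bonds change, as drawn? N3-C9 forms and N6-C7 forms, and no bond breaks. C9-C7 is a triple bond on the left of the arrow and a ring bond on the right. What about the aryl group, the methyl group and the bromine? Each keeps its one bond to the atom that carries it.

The product holds one new five-membered ring, made of N3, N4, N6, C7 and C9, and it is drawn with no formal charges.

Both barriers count from the separated molecules, at B3LYP-D3(BJ)/def2-SVP, with geometries and harmonic frequencies of that level, as ideal gases at 298.15 K and 1 atm each; in this class two molecules meet at the saddle point. A Gibbs free energy of activation adds to the electronic barrier the changes in zero-point energy, thermal enthalpy and, times minus the temperature, entropy. 16.1 kcal/mol in electronic energy, 28.0 kcal/mol in free energy: a correction of +11.9 kcal/mol. Two molecules become one unit at the saddle point, so free motion turns into vibration: the entropy term alone comes to +11.7 kcal/mol. 132 reactions counted for the class: a median correction of +12.4 kcal/mol, four in five between +11.5 kcal/mol and +14.1 kcal/mol; here it lies inside that range. A margin of 1.7 kcal/mol around the electronic barrier plus 12.4 kcal/mol took in at least four in five of these reactions: keep it for a further reaction. Here: 16.1 kcal/mol plus 12.4 kcal/mol makes 28.5 kcal/mol, against 28.0 kcal/mol computed: 0.5 kcal/mol apart, inside the margin.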